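`C[N@+:8](c1ccc([N+](=O)[O-])cc1)([CH2:5][C:7]#[CH:3])[O-:4]>>C[N:8](c1ccc([N+](=O)[O-])cc1)[O:4][CH:3]=[C:7]=[CH2:5]`

`C[N@@+:8](c1ccccc1)([CH2:5][C:7]#[CH:3])[O-:4]>>C[N:8](c1ccccc1)[O:4][CH:3]=[C:7]=[CH2:5]`

One class holds both reactions shown: taken from left to right as drawn, either one is a [2,3] shift of propargylamine N-oxides to O-allenyl hydroxylamines.

The 4-nitrophenyl member and the phenyl member share one core. On the left-hand side of each, N8 carries a positive formal charge and four substituents: a methyl group, an aromatic ring, the oxygen O4 with a negative formal charge, and the methylene carbon C5. C5 is bonded to C7, and C7 is joined to the terminal carbon C3 by a triple bond. On the right-hand side of each stands an O-allenyl hydroxylamine, with no formal charge on N8 or O4.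

Between the two sides, the same bonds change in both reactions. C3-O4 forms and C5-N8 breaks. C7-C5 rises to a double bond. C3-C7, a triple bond on the left-hand side, is a double bond on the right-hand side. C3, C7 and C5 now make up the allene, with C5 as its methylene end.

The group that is changed is the ring on N8: a 4-nitrophenyl group in the 4-nitrophenyl member, a phenyl group in the phenyl member. On both sides of each reaction this ring sits directly on N8, an atom whose bonds change, as one end of the broken C5-N8 bond. The nitro group of the 4-nitrophenyl ring stands on the ring carbon opposite the one bonded to N8, away from the atoms whose bonds change.

The four numbers rest on the structures optimised at B3LYP-D3(BJ)/def2-SVP, on which the harmonic frequencies are computed at the same level; lower means further towards the negative; at 1.0 kcal/mol or less apart, two reaction energies are too close to call; the level B3LYP-D3(BJ)/def2-SVP and the gas phase are common to the four reaction energies; a reaction energy is, for both members, the difference between the reactant and the product, each at its lowest located minimum, left-hand side subtracted from right-hand side; the conditions behind a free energy are an ideal gas at 1 atm for each molecule, and 298.15 K.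

In electronic energy, -28.3 kcal/mol is computed as the reaction energy of the 4-nitrophenyl member, -25.5 kcal/mol as that of the phenyl member: the 4-nitrophenyl member is lower in reaction energy by 2.8 kcal/mol.

The reaction energies in free energy are -29.9 kcal/mol (the 4-nitrophenyl member) and -27.3 kcal/mol (the phenyl member); the difference comes to 2.6 kcal/mol, and the lower value belongs to the 4-nitrophenyl member.

Subtracting the 4-nitrophenyl member's reaction energy from the phenyl member's gives the energy of a formal exchange: the phenyl member's reaction forwards, the 4-nitrophenyl member's backwards.

Between electronic energy and free energy the shifts in reaction energy are -1.6 kcal/mol for the 4-nitrophenyl member, -1.8 kcal/mol for the phenyl member: the difference goes from +2.8 kcal/mol to +2.6 kcal/mol, a change of 0.2 kcal/mol.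

For 46 counted pairs from 36 reactions of the class, this change of the kind of energy shifts a reaction energy by 1.8 kcal/mol and the difference within a pair by 0.3 kcal/mol, median sizes; in eight pairs out of ten the difference changes by at most 1.0 kcal/mol; of 25 pairs with a lower member in electronic energy, that member is still the lower in free energy in 23, the other one in none, and the call is too close in 2; this pair was itself counted for the class.

If a pair is a new one of this class, the difference in free energy can be put equal to the one in electronic energy, a rule that is off by 1.0 kcal/mol or less eight times out of ten; in 23 of the 25 ranked pairs the lower member stays the same; one reaction energy alone shifts by 1.8 kcal/mol in the median, at least double the 0.3 kcal/mol of a difference; whether the harmonic treatment is right in itself, these counts do not say.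

The rule, applied to this pair, misses by 0.2 kcal/mol, within the 1.0 kcal/mol allowed; in electronic energy as in free energy, the lower reaction energy belongs to the 4-nitrophenyl member.

How often such an estimate holds was counted on some computed cases of the class; for further cases it may hold less often.

B3LYP-D3(BJ)/def2-SVP puts the electronic reaction energies too low: on the same geometries ωB97M-V/def2-TZVP gives -20.1 kcal/mol for the 4-nitrophenyl member and -18.3 kcal/mol for the phenyl member.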